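Student: What has to happen, bond by bond, in `CC[C:3](CC)=[C:7]=O.CO[C:2]#[CH:8]>>CC[C:3]1(CC)[C:7](=O)[CH:8]=[C:2]1OC`, and how high is the barrier?

Tutor: Start with the bonds. C3-C2 and C7-C8 have to form. Nothing is drawn as breaking outright, yet C3-C7 drops to a single bond, and C8-C2 is drawn triple on the left and double on the right. The step drawn here, read from left to right, is a [2+2] cycloaddition of a ketene with an alkyne to a cyclobutenone. Partner A is `CC[C:3](=[C:7]=O)CC`, which bears C3 and C7, and partner B is `[CH:8]#[C:2]OC`, which bears C2 and C8.

Now look at what sits on the four reacting carbons. C3 carries two ethyl groups, C7 carries the carbonyl oxygen, C2 carries the methoxy group, and C8 carries a hydrogen. The product is drawn with a four-membered ring.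

That leaves some open questions. Do the two new bonds grow at the same pace? Which one has come further at the transition state? Which partner hands over electrons, and what does it cost to bend each partner into shape?

Take the geometry to begin with. The optimised transition state has lengths of 2.74 Å for C3-C2 and 1.62 Å for C7-C8 at the transition state. Compare the finished ring, with C3-C2 at 1.52 Å at the product end of the path and C7-C8 at 1.48 Å.

To follow the progress of each bond we need a definition: by bond order is meant the Wiberg bond order in the IAO basis, by charge the IAO charge, at B3LYP-D3(BJ)/def2-SVP. The calculation finds a C3-C2 bond order of 0.18 at the transition state and a C7-C8 bond order of 0.74. The other two bonds among the four reacting carbons stand at a C3-C7 bond order of 1.41 and a C8-C2 bond order of 2.04. C3-C2 has covered 18% of the way to its product bond order, while C7-C8 has covered 68% of the way to its product bond order. C7-C8 is further along than C3-C2 at the transition state.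

Where does this point lie between reactants and product? The transition state is central, and on average the two forming bonds stand at 43% of their change in bond order at the transition state.

Which way do the electrons go? Partner B has given up 0.33 e of charge at the transition state, and partner A has taken up 0.33 e of charge at the transition state. Among the frontier orbitals, the gap from the HOMO of partner A to the LUMO of partner B at B3LYP-D3(BJ)/def2-SVP, 7.2 eV, is larger than the gap from the HOMO of partner B to the LUMO of partner A at B3LYP-D3(BJ)/def2-SVP, 5.8 eV.

Energies come next. Energies are given in enthalpy at PBE0-D3(BJ)/def2-TZVP//B3LYP-D3(BJ)/def2-SVP in the gas phase and a barrier is counted from the separated molecules, unless something else is named. Bending each partner into shape has a price: the electronic distortion energy of partner A at B3LYP-D3(BJ)/def2-SVP in the gas phase, 35.7 kcal/mol, is larger than that of partner B, 9.5 kcal/mol. Once distorted, the partners meet with an electronic interaction energy of -30.7 kcal/mol between the two distorted partners at the transition state at B3LYP-D3(BJ)/def2-SVP in the gas phase.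

So how high is the climb? For the step as a whole, the calculation arrives at a barrier of 13.7 kcal/mol in enthalpy above the separated molecules at PBE0-D3(BJ)/def2-TZVP//B3LYP-D3(BJ)/def2-SVP in the gas phase.

And where does the step end? It closes with a -62.9 kcal/mol reaction energy in enthalpy between the separate, relaxed molecules of the two sides at PBE0-D3(BJ)/def2-TZVP//B3LYP-D3(BJ)/def2-SVP in the gas phase. For steps of this kind the more reliable ωB97M-V/def2-TZVP puts the barrier about 6 kcal/mol higher than PBE0-D3(BJ)/def2-TZVP does. For steps of this kind ωB97M-V/def2-TZVP puts the reaction energy about 4 kcal/mol higher than PBE0-D3(BJ)/def2-TZVP does, which would make it about -59 kcal/mol in enthalpy for this step.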